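`O=[N+]([O-])c1cccc([C@H:7]2[CH:3]=[CH:4][CH2:9]2)c1`

The bonds to be made and broken between the labelled atoms C7, C3, C4 and C9 are read from the reaction as drawn: `O=[N+]([O-])c1cccc([C@H:7]2[CH:3]=[CH:4][CH2:9]2)c1>>O=[N+]([O-])c1cccc(/[CH:7]=[CH:3]\[CH:4]=[CH2:9])c1`. As drawn, from left to right, this step is an electrocyclic ring opening of a cyclobutene. The reactant is a neutral molecule built from two parts. One part is a benzene ring carrying a nitro group, with a formal plus charge on nitrogen and a formal minus charge on one oxygen. The other part is a four-membered carbocycle of C7, C3, C4 and C9, attached to the benzene ring through C7, at the position meta to the nitro group. Within this four-membered ring, C3 and C4 share the double bond, and each carries one hydrogen. C9 is a methylene carbon joining C4 to C7. C7 carries one hydrogen, the aryl group, C3 and C9; these four different substituents make it a stereocentre, and the drawing specifies its configuration. C7-C9 stands opposite the double bond in the ring. C7-C9 breaks, and no bond forms between atoms that were previously unbonded. C7-C3 rises to a double bond, C4-C9 rises to a double bond, and C3-C4 drops to a single bond. The nitro group and the benzene ring keep their connectivity, and every hydrogen stays on its carbon. The product is an open-chain conjugated diene: C7 now bears the aryl group and one hydrogen, C9 is a terminal methylene end, and the new double bond C7-C3 is drawn with the aryl group and C4 cis. Counted from the reactant at its lowest located minimum: electronic energies, gas phase, geometries from B3LYP-D3(BJ)/def2-SVP throughout. At B3LYP-D3(BJ)/def2-SVP this step's barrier is 35.3 kcal/mol, at B3LYP-D3(BJ)/def2-TZVP 33.5 kcal/mol: a move by -1.8 kcal/mol. The 208 steps of its class computed alike show -2.1 kcal/mol in the median for that change, eight of ten between -2.4 kcal/mol and -1.6 kcal/mol: this step lies inside that span. In eight of ten or more of these steps the class's median, added to the barrier at B3LYP-D3(BJ)/def2-SVP, gave the barrier at B3LYP-D3(BJ)/def2-TZVP to within 0.5 kcal/mol: on a next step of the class computed alike allow for that much. Held against this step: the sum, 33.2 kcal/mol, lies 0.3 kcal/mol from the barrier at B3LYP-D3(BJ)/def2-TZVP, 33.5 kcal/mol: inside the allowance.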